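In the ketene `CC[C:8](C)=[C:6]=O`, the end carbon C8 carries an ethyl group and a methyl group and has no hydrogen. It is double-bonded to the central carbon C6, which bears only its own oxygen, through a second double bond. In the aldehyde `FC(F)[CH:2]=[O:5]`, the carbonyl carbon C2 carries one hydrogen and a difluoromethyl group, whose carbon holds two fluorines and a hydrogen. The double bond of C2 runs to the oxygen O5, which carries nothing else. The two molecules meet across these double bonds. C8-C2 forms, joining the end carbon of the ketene to the carbonyl carbon of the aldehyde, and C6-O5 forms, joining the central carbon of the ketene to the aldehyde oxygen. C8-C6 drops to a single bond, and C2-O5 drops to a single bond. The product `CC[C@@:8]1(C)[C:6](=O)[O:5][C@@H:2]1C(F)F` has a new four-membered ring of three carbons and one oxygen. In it C8 now bears four carbons, C2 is bonded to O5 by a single bond, and C6 has become the carbonyl carbon of a cyclic ester. For this reaction's class there is a card (a summary in numbers, counted over reactions of one class), made from 43 reactions that we computed ourselves; as drawn, each is a [2+2] cycloaddition of a ketene with a carbonyl compound to a beta-lactone; all of them pair dichloroketene, or a ketene with a methyl group and a further group on its end carbon, with an aliphatic aldehyde. Electronic energies throughout, at ωB97M-V/def2-TZVP//B3LYP-D3(BJ)/def2-SVP in the gas phase; barriers are measured from the separated molecules. Eight of ten barriers of the card lie between 14.8 kcal/mol and 26.1 kcal/mol; the median is 20.5 kcal/mol. On its own members, one left out at a time, the card's estimate errs by 3.4 kcal/mol on the mean and stays within two kcal/mol for 37% of them. For this reaction the estimate, the median of the other members, is 20.3 kcal/mol. This reaction's barrier from the calculation itself is 20.7 kcal/mol. Held against the range that eight in ten of the card's barriers fill, this barrier lies inside it. 0.4 kcal/mol too low: so the estimate came out, a miss smaller than the card's mean error of 3.4 kcal/mol. At the saddle point, for C8-C2 eight of ten of the card's reactions have 2.11 Å to 2.60 Å, the card estimates 2.39 Å, and the calculation gives 1.99 Å; for C6-O5 eight of ten of the card's reactions have 1.58 Å to 2.08 Å, the card estimates 1.86 Å, and the calculation gives 2.16 Å.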